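Notes on this cycloaddition, drawing first. The reaction as drawn: `C[N+:7](=[CH2:9])[N-:5]C(=O)C(F)(F)F.C/[CH:2]=[CH:8]\CC#N>>C[N:7]1[CH2:9][C@@H:2](C)[C@@H:8](CC#N)[N:5]1C(=O)C(F)(F)F`.

On the left, C9 is a plain methylene end, doubly bonded to N7. N7 carries a methyl group and the formal plus charge. Its neighbour N5 carries the formal minus charge and a trifluoroacetyl group. On the alkene, C2 bears a methyl group and C8 bears a cyanomethyl group, and these two groups are cis as drawn. Two bonds form, C9-C2 and N5-C8. C9-N7 drops to a single bond, and C2-C8 drops to a single bond. The product is a five-membered ring holding both nitrogens.

The step drawn here, read from left to right, is a 1,3-dipolar cycloaddition of an azomethine imine to an alkene.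

What height of barrier might one guess from the structures alone? The forecaster reasoned that the alkene was unactivated. It judged the frontier orbital gap to be moderate. Two substituents on the alkene should raise the cost of pyramidalization. The forecaster expected a barrier of the usual kind for azomethine imines adding to such alkenes.

The reaction energy got its own estimate. The forecaster reasoned that one pi bond and the dipole's pi system would become two new sigma bonds. Lost conjugation in the dipole should offset part of that gain. The forecaster concluded that the step would release energy on balance.

Now the convention for everything below. The setting, unless another is named: electronic energy, ωB97M-V/def2-TZVP//B3LYP-D3(BJ)/def2-SVP, the gas phase, with a barrier measured from the separated molecules. The path computed for this step runs through the endo saddle point, though the exo one is lower in energy.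

For the climb to the saddle point, the calculation gives a barrier of 12.7 kcal/mol in electronic energy above the separated molecules at ωB97M-V/def2-TZVP//B3LYP-D3(BJ)/def2-SVP in the gas phase.

The blind forecast of 18.5 kcal/mol for the barrier in electronic energy above the separated molecules at ωB97M-V/def2-TZVP//B3LYP-D3(BJ)/def2-SVP in the gas phase came out 5.8 kcal/mol too high.

Next, the level of theory. Level after level on the same structures (the saddle point and the minima on both sides, from B3LYP-D3(BJ)/def2-SVP), the barrier in electronic energy above the separated molecules in the gas phase reads 4.3 kcal/mol at B3LYP-D3(BJ)/def2-SVP, 10.2 kcal/mol at M06-2X/6-311+G(d,p), 3.9 kcal/mol at PBE0-D3(BJ)/def2-SVP and 12.7 kcal/mol at ωB97M-V/def2-TZVP.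

Starting from the geometry's own level, from B3LYP-D3(BJ)/def2-SVP to M06-2X/6-311+G(d,p)//B3LYP-D3(BJ)/def2-SVP the barrier, counted from the separated molecules, rises by 5.9 kcal/mol; both barriers are in electronic energy in the gas phase.

The second comparison runs from that same starting level: from B3LYP-D3(BJ)/def2-SVP to PBE0-D3(BJ)/def2-SVP//B3LYP-D3(BJ)/def2-SVP the barrier, counted from the separated molecules, moves by 0.4 kcal/mol: the two values count as about the same; both barriers are in electronic energy in the gas phase.

Last, where the step leads. The path ends with a reaction energy that comes to -30.3 kcal/mol in electronic energy between the minima at the two ends of the path at B3LYP-D3(BJ)/def2-SVP in the gas phase.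

The same two minima give a reaction energy that comes to -32.5 kcal/mol in electronic energy between the minima at the two ends of the path at ωB97M-V/def2-TZVP//B3LYP-D3(BJ)/def2-SVP in the gas phase.

The calculation also has a reaction energy that comes to -46.4 kcal/mol in electronic energy between the separate, relaxed molecules of the two sides at ωB97M-V/def2-TZVP//B3LYP-D3(BJ)/def2-SVP in the gas phase.

The blind forecast of -30.0 kcal/mol for the reaction energy in electronic energy between the separate, relaxed molecules of the two sides at ωB97M-V/def2-TZVP//B3LYP-D3(BJ)/def2-SVP in the gas phase came out 16.4 kcal/mol too high.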